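Which bonds have to be made and broken in `CCC[c:9]1[n:10][n:6][cH:1][n:7][n:3]1.CO[C:5]#[CH:11]>>CCC[C@:9]12[N:10]=[N:6][C@H:1]([N:7]=[N:3]1)[C:5](OC)=[CH:11]2`?

The two bonds to make are C9-C11 and C1-C5, and no bond breaks outright. As drawn, from left to right, this step is a Diels-Alder reaction of an azine with an alkyne. The azine is `CCC[c:9]1[n:10][n:6][cH:1][n:7][n:3]1`, a six-membered ring of two carbons and four nitrogens, and its atoms run C9, N10, N6, C1, N7, N3 round the ring. C9 bears a propyl chain and C1 bears a hydrogen, with two nitrogens between these carbons on either side. The alkyne is `[CH:11]#[C:5]OC`: C5 carries a methoxy group through its oxygen, and C11 carries a hydrogen. In the azine ring, C9-N3, C9-N10, N7-C1 and N6-C1 each drop to a single bond, while N3-N7 and N10-N6 each rise to a double bond. The triple bond C11-C5 becomes a double bond. The product `CCC[C@:9]12[CH:11]=[C:5](OC)[C@H:1]([N:6]=[N:10]1)[N:7]=[N:3]2` is bicyclic, with C9 and C1 as its bridgeheads and three bridges of two atoms each. C9 now bears the propyl chain, N3, N10 and C11, and C1 bears its hydrogen, N6, N7 and C5.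

Electronic energies in the gas phase, barriers from the separated molecules; both levels on geometries from B3LYP-D3(BJ)/def2-SVP. The barrier of this step: 19.8 kcal/mol at B3LYP/def2-SVP; 12.6 kcal/mol at B3LYP-D3(BJ)/def2-SVP; the move, -7.2 kcal/mol. In its class the 182 steps computed alike have a median move of -9.1 kcal/mol; eight of ten are found in the span from -10.9 kcal/mol to -7.2 kcal/mol: this step lies at the upper edge of that span. Take what B3LYP/def2-SVP gives for the barrier of a next step computed alike, add the class's median, and the result estimates the B3LYP-D3(BJ)/def2-SVP barrier within an allowance of 1.9 kcal/mol: eight of ten or more of the steps counted came within the allowance. Taken as it is, this step's barrier at B3LYP/def2-SVP misses the one at B3LYP-D3(BJ)/def2-SVP by 7.2 kcal/mol; after the median is added the sum, 10.7 kcal/mol, stands 1.9 kcal/mol away, within the allowance. This step is one of the 182 steps counted.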